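A sceptic starts with what the drawing can vouch for. The reactant is a four-membered ring, `C[N:7]1[CH2:5][C@@:8](C)(c2ccoc2)[C:2]1=O`. N7 bears a methyl group. C8 bears a methyl group and a furan ring. C2 bears the carbonyl oxygen and stands between N7 and C8. C5 is a methylene that links N7 and C8. The whole change as drawn is `C[N:7]1[CH2:5][C@@:8](C)(c2ccoc2)[C:2]1=O>>C[N:7]=[C:2]=O.C[C:8](c1ccoc1)=[CH2:5]`.

As drawn, from left to right, this step is a [2+2] cycloreversion of a beta-lactam to an alkene and an isocyanate.

Comparing the two sides, C8-C2 and C5-N7 must break, while C8-C5 rises to a double bond and N7-C2 rises to a double bond. What has to be known next? Do the two breaking bonds give way to the same extent, or has one gone further at the transition state? Does the nitrogen take on charge as its bond to C5 goes? And how much energy does all this cost?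

Begin with distance. The drawn ring starts with C8-C2 measuring 1.56 Å at the reactant end of the path and C5-N7 measuring 1.46 Å. The saddle point shows 1.90 Å for C8-C2 and 2.21 Å for C5-N7 at the transition state.

Distances between different pairs of atoms leave the progress of each bond open, and a second measure is needed. By bond order is meant the Wiberg bond order in the IAO basis, by charge the IAO charge, at B3LYP-D3(BJ)/def2-SVP. The calculation finds a bond order of 0.44 for C8-C2 at the transition state and a bond order of 0.26 for C5-N7. Counted as progress, C8-C2 has made 50% of its change in bond order, and C5-N7 has made 73% of its change in bond order. At the transition state, C5-N7 is further along than C8-C2. How even is the change across the two bonds? The saddle point has a synchronicity of 0.81 at the transition state. The other pair of bonds stands at a bond order of 1.31 for C8-C5 at the transition state and a bond order of 1.51 for N7-C2.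

Does the path pass through separate stages? Along the path the bonds change in one stage. Where between reactant and products does the saddle point lie? This is a late transition state.

Now the nitrogen. The ring has -0.19 e on N7 at the reactant end of the path, and the saddle point has -0.41 e on N7 at the transition state.

How high is the climb? Unless something else is named, barriers are counted from the minimum at the reactant end of the path and given in electronic energy, in the gas phase, at ωB97M-V/def2-TZVP//B3LYP-D3(BJ)/def2-SVP. The calculation arrives at a barrier that comes to 58.3 kcal/mol in electronic energy above the minimum at the reactant end of the path at ωB97M-V/def2-TZVP//B3LYP-D3(BJ)/def2-SVP in the gas phase.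

And where does the step end? The isocyanate and the alkene close the path with a 9.6 kcal/mol reaction energy in electronic energy between the minima at the two ends of the path at ωB97M-V/def2-TZVP//B3LYP-D3(BJ)/def2-SVP in the gas phase.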